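`O=C(C(F)(F)F)[C:1](/[CH:7]=[CH:6]/COC[CH:9]=[CH2:8])=[CH2:5]`

A trifluoroacetyl group sits on C1, an internal carbon of the conjugated diene that runs C5, C1, C7, C6. C5 is a methylene end. C6 carries a chain of methylene, ether oxygen and methylene, and that chain ends at C9, which is doubly bonded to the methylene end C8. The reaction as drawn is `O=C(C(F)(F)F)[C:1](/[CH:7]=[CH:6]/COC[CH:9]=[CH2:8])=[CH2:5]>>O=C(C(F)(F)F)[C:1]1=[CH:7][C@H:6]2COC[C@H:9]2[CH2:8][CH2:5]1`. As drawn, from left to right, this step is an intramolecular Diels-Alder reaction. Two bonds form, C6-C9 and C5-C8. In the same step C7-C1 rises to a double bond, and C6-C7, C1-C5 and C9-C8 each drop to a single bond. The product holds a six-membered carbon ring fused to a five-membered ring with the ether oxygen in it.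

The forecaster reasoned that the trifluoroacetyl group should pull the diene toward being the electron-poor partner of a neutral alkene. The forecaster judged that pairing to be only weakly polarized. The forecaster thought that the short chain would be the larger effect, and that it would hold C6 and C9 close; C6-C9 should therefore change before C5-C8. Neither partner should stabilize a diradical or a zwitterion well enough to pause, so the forecaster concluded that both bonds would form in one stage. The forecaster expected a central transition state, roughly midway between reactant and product in geometry. The barrier should reflect an unactivated alkene adding to a moderately activated diene, and the forecaster reasoned that the chain would help entropically while closing the fused ring in the cis arrangement would cost some energy.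

Now the calculation: what follows is electronic energy at B3LYP-D3(BJ)/def2-SVP in the gas phase wherever nothing else is named, with each barrier counted from the minimum at the reactant end of the path. Bond orders are Wiberg bond orders in the IAO basis and charges are IAO charges. Looking at C6-C9 and C5-C8, at 25% of the stretch of the path in which the bonds change the electronic energy at B3LYP-D3(BJ)/def2-SVP in the gas phase is 10.7 kcal/mol above the minimum at the reactant end of the path, with C6-C9 at 2.56 Å (bond order 0.11), C5-C8 at 2.39 Å (0.19).

Where does the transition state lie? The transition state lies at 41% of the stretch of the path in which the bonds change. The blind forecast that the transition state would be central does not hold: judged by how far the bond changes have come, the transition state is early. For the climb to the saddle point, the calculation gives a barrier of 13.0 kcal/mol in electronic energy above the minimum at the reactant end of the path at B3LYP-D3(BJ)/def2-SVP in the gas phase. Beside it stands a barrier of 19.1 kcal/mol in electronic energy above the minimum at the reactant end of the path at ωB97M-V/def2-TZVP//B3LYP-D3(BJ)/def2-SVP in the gas phase. Regarding the height of the saddle point, the blind forecast of 24.0 kcal/mol for the barrier in electronic energy above the minimum at the reactant end of the path at B3LYP-D3(BJ)/def2-SVP in the gas phase came out 11.0 kcal/mol too high.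

In the forming ring, at the transition state, C6-C9 is less advanced than C5-C8. C5-C8 is half changed at 47% of the stretch of the path in which the bonds change, and C6-C9 is half changed at 59% of that stretch. Turning to the sequence of the two new bonds, the blind forecast that C6-C9 would change before C5-C8 along the path has the numbers leaning against it: they put C5-C8 ahead, though not by enough on every measure for a firm call. The forecast that the path would run in one stage holds: along the path the bonds change in one stage.

At C6-C9 and C5-C8 once more, at 76% of the stretch of the path in which the bonds change the electronic energy at B3LYP-D3(BJ)/def2-SVP in the gas phase is 9.3 kcal/mol below the minimum at the reactant end of the path, with C6-C9 at 2.05 Å (bond order 0.71), C5-C8 at 1.69 Å (0.91). The point at 76% of that stretch is not the path's end: its energy stands 33.3 kcal/mol above the minimum at the product end of the path. The step has a -42.6 kcal/mol reaction energy in electronic energy between the minima at the two ends of the path at B3LYP-D3(BJ)/def2-SVP in the gas phase.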